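In `C[C:10]([CH3:1])=[CH:2][CH-:5][N+:7]#[C:4]c1ccccc1F>>C[C:10](=[CH2:1])/[CH:2]=[CH:5]\[N:7]=[CH:4]\c1ccccc1F`, the bonds to be made and broken are H1-C4, which forms, and H1-C1, which breaks. As drawn, from left to right, this step is a [1,6] shift of hydrogen from a methyl group, cis to the dipole on the far carbon of the vinyl group, to the nitrile carbon of a C-vinyl nitrile ylide, giving a 2-azatriene. In the reactant, C1 is a methyl group on C10, and C10 also bears a second methyl group and a double bond to C2. C2 is joined to C5, a carbon with one hydrogen and the formal negative charge. C5 is bonded to N7, which holds the formal positive charge and a triple bond to C4. C4 carries an ortho-fluorophenyl group. H1 passes from C1 to C4, and the product has no formal charges. C1 becomes a methylene end: C1-C10 rises to a double bond, and C10-C2 drops to a single bond. C2-C5 rises to a double bond, across which C10 and N7 stand cis. N7 and C4 are joined by a double bond in the product, where C4 bears the former H1 and the aryl group, and C5 and the aryl group stand trans across that bond. The structures are the gas-phase ones throughout, and a solvent model is laid on them in single-point calculations; as its zero a barrier has the reactant at its lowest located minimum; all barriers rest on electronic energies from B3LYP-D3(BJ)/def2-SVP. This step's barrier stands at 12.3 kcal/mol in the gas phase and at 13.4 kcal/mol in a conductor-like polarizable continuum model of acetonitrile: the change of medium shifts the barrier by +1.1 kcal/mol. Taking the 166 counted steps of the class together, the same change of medium shifts the barrier by +1.2 kcal/mol in the median, and by +0.8 kcal/mol to +1.5 kcal/mol in eight of ten; this step is one of the counted; it lies within that span. As for a further step of this class, add 1.2 kcal/mol to the value in the gas phase, and the result estimates that step's barrier in the conductor-like model of acetonitrile; that estimate has a margin of 0.4 kcal/mol, the farthest that the span runs from its median; the margin tells how well the one medium's barrier can stand in for the other's, nothing on the continuum model's accuracy. With this step's own numbers the rule reads 12.3 kcal/mol plus 1.2 kcal/mol, or 13.5 kcal/mol, while the conductor-like model of acetonitrile gives 13.4 kcal/mol, so that 0.1 kcal/mol lies between the two, inside the margin; the barrier in the gas phase, left as it is, lies 1.1 kcal/mol from the value computed in the conductor-like model of acetonitrile.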